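The step as drawn is `C[Si](C)(C)C[C:2]1=[CH:1][CH2:8]O[CH2:5]1>>C[Si](C)(C)C[c:2]1[cH:1][cH:8]o[cH:5]1.[H][H]`. The ring of `C[Si](C)(C)C[C:2]1=[CH:1][CH2:8]O[CH2:5]1` has five atoms: the oxygen, the saturated carbons C5 and C8 on either side of it, and the alkene carbons C1 and C2. C5 carries H5 and C8 carries H8. A trimethylsilylmethyl group sits on C2, next to C5, while C1 carries only a hydrogen and stands next to C8. Reading across the arrow, the C5-H5 and H8-C8 bonds break and H8-H5 forms. C8-C1 and C2-C5 each rise to a double bond, and C1-C2 drops to a single bond.

The step drawn here, read from left to right, is a loss of dihydrogen from a five-membered ring (a 1,4-elimination across the ring).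

From the structures one would expect H5 and H8 to have to come together across the ring. The forecaster reasoned that both carbon-hydrogen bonds would stretch considerably before the bond between the hydrogens had substantially formed. The forecaster assumed that the trimethylsilylmethyl group would be a spectator. The forecaster thought that the ring oxygen should weaken both carbon-hydrogen bonds a little. For the overall balance, the forecaster reasoned that two carbon-hydrogen bonds would be traded for one bond between the hydrogens and a new carbon-carbon pi bond. It expected the aromatic ring to be only a limited bonus, and it expected the step to stay uphill on the electronic surface.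

Energies are given in electronic energy at ωB97M-V/def2-TZVP//B3LYP-D3(BJ)/def2-SVP in the gas phase, unless something else is named, and a barrier is counted from the reactant at its lowest located minimum. The calculation gives a 53.4 kcal/mol barrier in electronic energy above the reactant at its lowest located minimum at ωB97M-V/def2-TZVP//B3LYP-D3(BJ)/def2-SVP in the gas phase. The blind forecast of 52.0 kcal/mol for the barrier in electronic energy above the reactant at its lowest located minimum at ωB97M-V/def2-TZVP//B3LYP-D3(BJ)/def2-SVP in the gas phase came out 1.4 kcal/mol too low, which counts as a hit.

The path also has a starting point of its own, the minimum at its reactant end. That choice gives a 53.4 kcal/mol barrier in electronic energy above the minimum at the reactant end of the path at ωB97M-V/def2-TZVP//B3LYP-D3(BJ)/def2-SVP in the gas phase.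

The geometries can stay fixed while the level changes. On the geometries optimised at B3LYP-D3(BJ)/def2-SVP, the saddle point's and those of the minima on both sides, the barrier in electronic energy above the reactant at its lowest located minimum in the gas phase comes to 50.3 kcal/mol at B3LYP-D3(BJ)/def2-SVP, 53.5 kcal/mol at B3LYP-D3(BJ)/6-31G(d), 53.7 kcal/mol at ωB97X-D/def2-SVP, 54.8 kcal/mol at ωB97X-D/def2-TZVP and 53.4 kcal/mol at ωB97M-V/def2-TZVP. Each figure can also be read as a shift from the level on which the geometries were optimised. Taking the first alternative, in electronic energy in the gas phase, the change from B3LYP-D3(BJ)/def2-SVP to B3LYP-D3(BJ)/6-31G(d)//B3LYP-D3(BJ)/def2-SVP raises the barrier, counted from the reactant at its lowest located minimum, by 3.2 kcal/mol. Among the others, in electronic energy in the gas phase, the change from B3LYP-D3(BJ)/def2-SVP to ωB97X-D/def2-SVP//B3LYP-D3(BJ)/def2-SVP raises the barrier, counted from the reactant at its lowest located minimum, by 3.4 kcal/mol, and in electronic energy in the gas phase, the change from B3LYP-D3(BJ)/def2-SVP to ωB97X-D/def2-TZVP//B3LYP-D3(BJ)/def2-SVP raises the barrier, counted from the reactant at its lowest located minimum, by 4.5 kcal/mol.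

What remains is where the step leads. The path ends with a reaction energy of 13.9 kcal/mol in electronic energy between the minima at the two ends of the path at ωB97M-V/def2-TZVP//B3LYP-D3(BJ)/def2-SVP in the gas phase. Beside it stands a reaction energy of 12.3 kcal/mol in electronic energy between the minima at the two ends of the path at B3LYP-D3(BJ)/def2-SVP in the gas phase. The remaining figure is a reaction energy of 15.2 kcal/mol in electronic energy between the separate, relaxed molecules of the two sides at ωB97M-V/def2-TZVP//B3LYP-D3(BJ)/def2-SVP in the gas phase. The blind forecast of 14.0 kcal/mol for the reaction energy in electronic energy between the separate, relaxed molecules of the two sides at ωB97M-V/def2-TZVP//B3LYP-D3(BJ)/def2-SVP in the gas phase came out 1.2 kcal/mol too low, which counts as a hit.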